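Notes to self on one ring-opening step, `C1[C@@H:1]2[CH2:4][CH2:7][CH2:9][C@H:2]12>>C([CH2:1][CH:4]=[CH2:7])[CH:2]=[CH2:9]`. On seeing the structures, the forecaster thought of a six-electron fragmentation in one act, with the three-membered ring doing the job that a double bond would do in a retro-ene reaction.

What can be read off the drawing. The reactant `[CH2:7]1[CH2:9][C@@H:2]2C[C@@H:1]2[CH2:4]1` is a five-membered ring fused to a three-membered ring, and C1-C2 is the bond that both rings share. The product `[CH2:9]=[CH:2]C[CH2:1][CH:4]=[CH2:7]` is an open chain with a double bond at each terminus. Between the two pictures C4-H4 breaks and C1-H4 forms. C7-C9 breaks. C1-C2 breaks. C4-C7 rises to a double bond, and C9-C2 rises to a double bond. The reacting atoms H4, C4, C7, C9, C2 and C1 make a ring of six at the saddle point, and both rings of the reactant are gone in the product.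

Now the forecaster's reasoning, kept short. The forecaster reasoned that hydrogen-transfer fragmentations of saturated hydrocarbons are demanding, since two carbon-carbon bonds and one bond to hydrogen would have to stretch at once with only partial payback from the nascent pi bonds. It reasoned that opening the three-membered ring should bring the barrier below that of a retro-ene reaction of an open-chain alkene. For the shared ring bond the forecaster expected a pronounced stretch, since its bent bonding should weaken quickly on stretching. The bond from C4 to the migrating hydrogen was expected to be clearly stretched as well, with the hydrogen pictured as a bridge between its two carbons. The forecaster judged that the bond orders would be about evenly split between made and unmade, so it expected a central transition state.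

The energies at ωB97X-D3/def2-TZVP are electronic energies with zero-point energy in the gas phase, each side as the set optimised it: the energies and the saddle point come from the data set of Grambow, Pattanaik and Green, which checked that the motion of the imaginary mode fits the bonds that change and reports no path followed down from the saddle point. Ours, at B3LYP-D3(BJ)/def2-SVP on the set's geometries, are the bond orders (Wiberg, IAO basis), the IAO charges and any energy named at that level.

Geometry next. For reference, the reactant has C4-H4 at 1.09 Å in the reactant, C7-C9 at 1.54 Å and C1-C2 at 1.50 Å. The saddle point shows C1-H4 at 1.56 Å and C4-H4 at 1.19 Å and C7-C9 at 2.53 Å and C1-C2 at 2.07 Å at the transition state. On the two carbon-carbon bonds: C1-C2 at the transition state, 2.07 Å, is shorter than C7-C9, 2.53 Å. On the two bonds to the hydrogen: C4-H4 at the transition state, 1.19 Å, is shorter than C1-H4, 1.56 Å.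

Then the bond orders, which say how much bonding is left in that one picture. The calculation gives a C4-H4 bond order of 0.64 at the transition state and a C1-H4 bond order of 0.24. For the ring bonds, the bond order of C7-C9 at the transition state, 0.31, and that of C1-C2, 0.31, are about the same. The two bonds that become double come out with a C4-C7 bond order of 1.31 at the transition state and a C9-C2 bond order of 1.63.

As shares of the whole change: C7-C9 has made 69% of its change in bond order, and C1-C2 has made 68% of its change in bond order. For the hydrogen, C4-H4 has made 33% of its change in bond order, and C1-H4 has made 25% of its change in bond order. Setting skeleton against hydrogen: at the transition state, C4-H4 is less advanced than C1-C2, and at the transition state, C1-H4 is less advanced than C7-C9. Averaged, the four forming and breaking bonds have made 49% of their change in bond order on average at the transition state. The calculation also gives a synchronicity of 0.73 at the transition state and a single imaginary frequency of 1115i cm-1.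

Charges, briefly. The hydrogen carries 0.12 e on H4 in the reactant and 0.22 e on H4 at the transition state. C7 carries -0.24 e on C7 in the reactant and -0.38 e on C7 at the transition state.

Energies. The calculation gives a barrier above the reactant that comes to 95.3 kcal/mol. The two sides are separated by a 15.2 kcal/mol reaction energy. For the way back the calculation gives a reverse barrier above the product that comes to 80.1 kcal/mol.

Verdicts, item by item. On the look of the saddle point: the blind forecast that the transition state would be central holds: this is a central transition state. On the shared ring bond: the blind forecast of 2.20 Å for C1-C2 at the transition state is 0.13 Å longer than the calculated value and counts as a hit. On the breaking bond to hydrogen: the forecast of 1.35 Å for C4-H4 is 0.16 Å longer than the calculated value. On the height: the blind forecast of 56.0 kcal/mol for the barrier lies 39.3 kcal/mol under the calculated value.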